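How high is the barrier of this step, and how far does that number differ from one level of theory to another?

Let us begin with the drawing, before any energy: `FC(F)(F)[C:9]([CH:4]=[CH2:1])=[CH2:7].O=C(C(F)(F)F)[CH:5]=[CH2:6]>>O=C(C(F)(F)F)[C@H:5]1[CH2:1][CH:4]=[C:9](C(F)(F)F)[CH2:7][CH2:6]1`. In the first molecule, the trifluoromethyl group sits on C9, and C9 is bonded directly to the methylene end C7. The other methylene end, C1, is joined to C4, which bears only hydrogen. In the second molecule, the trifluoroacetyl group sits on C5, and its partner C6 is a bare methylene end.

Now compare the two sides of the arrow. C1-C5 forms and C7-C6 forms, so a six-membered ring closes in the product. C1-C4, C9-C7 and C5-C6 each drop to a single bond, and C4-C9 rises to a double bond. The step drawn here, read from left to right, is a Diels-Alder reaction.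

The saddle point and the minima on both sides were optimised at B3LYP-D3(BJ)/def2-SVP. At the saddle point, the reacting atoms form a ring of six atoms, and its shape is endo, with the carbonyl of the trifluoroacetyl group s-cis to the C5-C6 double bond. Every other level here is a single point on those geometries. The setting, unless another is named: electronic energy, B3LYP-D3(BJ)/def2-SVP, the gas phase, with a barrier measured from the separated molecules.

So what barrier stands in front of the product, and what reaction energy belongs to the step? What does each other level give for the two?

On the optimised geometries, the calculation arrives at a 3.9 kcal/mol barrier in electronic energy above the separated molecules at B3LYP-D3(BJ)/def2-SVP in the gas phase. For the step as a whole, the structures carry a -49.9 kcal/mol reaction energy in electronic energy between the separate, relaxed molecules of the two sides at B3LYP-D3(BJ)/def2-SVP in the gas phase.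

The next single point keeps the functional and takes another basis set. It yields a 3.5 kcal/mol barrier in electronic energy above the separated molecules at B3LYP-D3(BJ)/6-31G(d)//B3LYP-D3(BJ)/def2-SVP in the gas phase. The reaction comes out with a -49.5 kcal/mol reaction energy in electronic energy between the separate, relaxed molecules of the two sides at B3LYP-D3(BJ)/6-31G(d)//B3LYP-D3(BJ)/def2-SVP in the gas phase. With B3LYP-D3(BJ)/def2-SVP as the reference, B3LYP-D3(BJ)/6-31G(d)//B3LYP-D3(BJ)/def2-SVP moves the barrier, counted from the separated molecules, by no more than 0.4 kcal/mol, in electronic energy in the gas phase: the two values count as about the same.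

Now another functional takes over on that basis set. This single point returns a 6.9 kcal/mol barrier in electronic energy above the separated molecules at M06-2X/6-31G(d)//B3LYP-D3(BJ)/def2-SVP in the gas phase. For the reaction, it has a -54.5 kcal/mol reaction energy in electronic energy between the separate, relaxed molecules of the two sides at M06-2X/6-31G(d)//B3LYP-D3(BJ)/def2-SVP in the gas phase. With B3LYP-D3(BJ)/def2-SVP as the reference, M06-2X/6-31G(d)//B3LYP-D3(BJ)/def2-SVP gives a barrier, counted from the separated molecules, that is 3.0 kcal/mol higher, in electronic energy in the gas phase.

That functional then goes onto a new basis set. Here the calculation finds a 10.9 kcal/mol barrier in electronic energy above the separated molecules at M06-2X/def2-TZVP//B3LYP-D3(BJ)/def2-SVP in the gas phase. The reaction carries a -48.0 kcal/mol reaction energy in electronic energy between the separate, relaxed molecules of the two sides at M06-2X/def2-TZVP//B3LYP-D3(BJ)/def2-SVP in the gas phase. With B3LYP-D3(BJ)/def2-SVP as the reference, M06-2X/def2-TZVP//B3LYP-D3(BJ)/def2-SVP gives a barrier, counted from the separated molecules, that is 7.0 kcal/mol higher, in electronic energy in the gas phase.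

Two further functionals remain, each with its own basis set. One of them delivers a 6.1 kcal/mol barrier in electronic energy above the separated molecules at PBE0-D3(BJ)/def2-TZVP//B3LYP-D3(BJ)/def2-SVP in the gas phase. Its reaction figure is a -54.0 kcal/mol reaction energy in electronic energy between the separate, relaxed molecules of the two sides at PBE0-D3(BJ)/def2-TZVP//B3LYP-D3(BJ)/def2-SVP in the gas phase. With B3LYP-D3(BJ)/def2-SVP as the reference, PBE0-D3(BJ)/def2-TZVP//B3LYP-D3(BJ)/def2-SVP gives a barrier, counted from the separated molecules, that is 2.2 kcal/mol higher, in electronic energy in the gas phase.

The remaining single point brings a 10.9 kcal/mol barrier in electronic energy above the separated molecules at ωB97X-D/6-311+G(d,p)//B3LYP-D3(BJ)/def2-SVP in the gas phase. Beside it stands a -52.2 kcal/mol reaction energy in electronic energy between the separate, relaxed molecules of the two sides at ωB97X-D/6-311+G(d,p)//B3LYP-D3(BJ)/def2-SVP in the gas phase. With B3LYP-D3(BJ)/def2-SVP as the reference, ωB97X-D/6-311+G(d,p)//B3LYP-D3(BJ)/def2-SVP gives a barrier, counted from the separated molecules, that is 7.0 kcal/mol higher, in electronic energy in the gas phase.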